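In `C/[C:4]([CH3:8])=[CH:3]/[CH:7]=[N:5]/c1cccc(Cl)c1>>C[C:4](=[CH2:8])/[CH:3]=[CH:7]\[NH:5]c1cccc(Cl)c1`, which bonds have to be made and broken, and what is each molecule on its side of the arrow?

The bond H8-N5 has to be made, and the bond H8-C8 has to be broken. The step drawn here, read from left to right, is a [1,5] sigmatropic shift of hydrogen from a methyl group, cis to the imine carbon and facing the lone pair of nitrogen, to the nitrogen of a 1-azadiene, giving a dienamine.

The molecule on the left is an imine conjugated with a carbon-carbon double bond, and C8 is a methyl carbon on C4. The molecule on the right is a secondary amine with the former H8 on N5, and its four-carbon chain from C8 to C7 is a conjugated diene. Along that path, C7-N5 drops to a single bond, C3-C7 rises to a double bond, C4-C3 drops to a single bond, and C8-C4 rises to a double bond. C8 becomes a methylene end. A chlorophenyl ring sits on N5, its chlorine meta to N5, and a second methyl group sits on C4. The imine double bond on the left is drawn trans, with C3 and the ring on opposite sides of C7-N5. The new double bond on the right is drawn cis, with C4 and N5 on the same side of C3-C7.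

The level is B3LYP-D3(BJ)/def2-SVP in the gas phase, for geometries and harmonic frequencies too; both reaction energies are taken between the reactant and the product, each at its lowest located minimum, the reactant side's energy being taken off the product side's; throughout this class one molecule becomes another; each species counts as an ideal gas at 1 atm, 298.15 K. The correction of this step is +1.5 kcal/mol: its reaction energy is 1.5 kcal/mol in electronic energy and 3.0 kcal/mol in free energy. +0.8 kcal/mol is the entropy term by itself: with the count of molecules unchanged, translation carries over and rotation nearly so; the rest of the correction, +0.7 kcal/mol, is zero-point energy and thermal enthalpy. Over 14,077 computed steps of every class in which one molecule becomes another (up to 26 non-hydrogen atoms), the corrections centre on a median of 0.0 kcal/mol, with four in five between -1.7 kcal/mol and +2.8 kcal/mol; a step of an unknown class can go by its electronic reaction energy alone, give or take 2.8 kcal/mol. +1.2 kcal/mol is the median correction of 71 counted steps of this one class; four in five of them lie from +0.7 kcal/mol to +2.0 kcal/mol; the step told here stands inside that range. On a further step of the class the estimate of the reaction energy in free energy is its electronic reaction energy plus 1.2 kcal/mol, give or take 0.8 kcal/mol (how far that range reaches from its median); the margins told here describe the correction's spread, not the reaction energy's accuracy. On this step the coarser rule adds nothing: 1.5 kcal/mol against 3.0 kcal/mol computed, 1.5 kcal/mol apart, inside the coarser rule's margin of 2.8 kcal/mol. By the class's rule the estimate is 1.5 kcal/mol plus 1.2 kcal/mol, or 2.7 kcal/mol: a gap of 0.3 kcal/mol to the computed 3.0 kcal/mol, inside that rule's margin of 0.8 kcal/mol; of the two the class's rule lands nearer.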